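On seeing `N#Cc1cccc(/[CH:3]=[CH:2]/[CH2:9][O:5][CH:6]=[CH2:7])c1` next to `N#Cc1cccc([C@H:3]([CH2:7][CH:6]=[O:5])[CH:2]=[CH2:9])c1`, the forecaster thought of a single pericyclic event in which six atoms pass their bonds round a ring. The drawn structures say what has to happen. The new carbon-carbon bond C7-C3 forms, and the carbon-oxygen bond O5-C9 breaks. C6-O5 rises to a double bond and becomes the aldehyde, C9-C2 rises to a double bond and becomes the vinyl group, while C7-C6 drops to a single bond and C2-C3 drops to a single bond. The ring of reacting atoms on this path is a boat.

The forecaster reasoned that the boat would cost energy against the staggered alternative, since the two partial bonds would lie eclipsed across the ring. It reasoned further that the cyanophenyl ring on C3 would be conjugated with C2-C3 in the reactant, and that giving this up would add to the climb. The cyano group stands meta on that ring, and the forecaster expected from it only a mild further increment. The vinyl ether end carries no substituent, and the forecaster expected no help for the cleavage from that side. The forecaster concluded that the barrier should lie above that of an unsubstituted parent in a chair. For the geometry, the forecaster pictured some radical-like character on C3 spreading into the aryl ring. It reasoned that this should keep the forming bond long and leave the breaking bond clearly stretched. The forecaster judged both bonds to be about midway in their change, and it thought the transition state would be central.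

Now to the optimised saddle point, starting with the geometry. The new bond is C7-C3, which in the product stands as C7-C3 at 1.55 Å at the product end of the path. At the top of the path the calculation finds C7-C3 at 2.45 Å at the transition state. The forecast of 2.35 Å for C7-C3 was 0.10 Å too short, which counts as a hit. The ether bond starts as O5-C9 at 1.42 Å at the reactant end of the path. The saddle point has O5-C9 at 2.04 Å at the transition state. For this bond, the forecast of 1.95 Å for O5-C9 was 0.09 Å too short, which counts as a hit. The structure shows a single imaginary frequency of 376i cm-1, and within that motion O5-C9 makes up 61% of the stretching of the two forming and breaking bonds in the imaginary mode.

How far has each bond come? A word on terms: by bond order is meant the Wiberg bond order in the IAO basis, by charge the IAO charge, at B3LYP-D3(BJ)/def2-SVP. The two partial bonds appear as C7-C3 with a bond order of 0.27 at the transition state and O5-C9 with a bond order of 0.33. Round the rest of the ring there are C6-O5 with a bond order of 1.45, C9-C2 with a bond order of 1.47 and C7-C6 with a bond order of 1.49, and finally C2-C3 with a bond order of 1.44. In terms of progress, C7-C3 has covered 28% of the way to its product bond order, whereas O5-C9 has covered 65% of the way to its product bond order. The forecaster had put both bonds about midway, but C7-C3 falls short of that and O5-C9 is past it. Along the path O5-C9 changes before C7-C3, and the path runs in one stage. The oxygen carries -0.33 e on O5 at the reactant end of the path and -0.42 e on O5 at the transition state. Over both bonds, the two forming and breaking bonds have made 46% of their change in bond order on average. As to where the saddle point lies, the blind forecast that the transition state would be central holds: the saddle point is central.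

That leaves the energies. The convention: what follows is electronic energy with zero-point energy at PBE0-D3(BJ)/def2-TZVP on geometries from B3LYP-D3(BJ)/def2-SVP in the gas phase wherever nothing else is named, with each barrier counted from the minimum at the reactant end of the path. The rearrangement comes with a reaction energy of -11.6 kcal/mol in electronic energy with zero-point energy between the minima at the two ends of the path at PBE0-D3(BJ)/def2-TZVP//B3LYP-D3(BJ)/def2-SVP in the gas phase. To get over the boat saddle point the molecule faces a barrier in electronic energy with zero-point energy above the minimum at the reactant end of the path at PBE0-D3(BJ)/def2-TZVP//B3LYP-D3(BJ)/def2-SVP in the gas phase that comes to 31.2 kcal/mol. On that height, the blind forecast of 33.0 kcal/mol for the barrier in electronic energy with zero-point energy above the minimum at the reactant end of the path at PBE0-D3(BJ)/def2-TZVP//B3LYP-D3(BJ)/def2-SVP in the gas phase was 1.8 kcal/mol too high, which counts as a hit.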